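`CC[C:4]#[N+:9][O-:5].CC[C:8](C)=[CH2:3]`

Start with the labels on the bonds to be made and unmade, C4-C8 and O5-C3 on the one hand, C4-N9 and C8-C3 on the other: `CC[C:4]#[N+:9][O-:5].CC[C:8](C)=[CH2:3]>>CC[C:4]1=[N:9][O:5][CH2:3][C@:8]1(C)CC`. As drawn, from left to right, this step is a 1,3-dipolar cycloaddition of a nitrile oxide to an alkene. On the left stand two separate molecules. The one holding C4, N9 and O5 is a short chain, with an ethyl group on C4, a triple bond from C4 to N9, and O5 at the end; N9 carries a formal plus charge and O5 a formal minus. The other is an alkene of five carbons, with its double bond between C8 and C3. C8 is the substituted end, carrying a methyl and an ethyl group, and C3 is a bare methylene end with two hydrogens. On the right stands one neutral molecule with no formal charges, a ring of five atoms. C4-C8 forms and joins the carbon of the nitrile oxide to the substituted alkene carbon. O5-C3 forms and puts the oxygen on the methylene end. C8-C3 drops to a single bond, and C4-N9 is a double bond on the product side. No pair of atoms bonded on the left comes apart. C8 now has four different groups, carbon on every side and no hydrogen, and the product is drawn as one mirror-image form at that centre. Both reaction energies are taken between the separate, relaxed molecules of the two sides, the reactant side's energy being taken off the product side's; energies, geometries and harmonic frequencies alike come from B3LYP-D3(BJ)/def2-SVP, gas phase; throughout this class two molecules become one; 298.15 K, every species an ideal gas at 1 atm. The electronic reaction energy of this step, -41.0 kcal/mol, becomes -22.9 kcal/mol in free energy: the correction amounts to +18.1 kcal/mol. The entropy term alone comes to +15.3 kcal/mol: the product is one molecule where two moved and turned freely, and that motion is now vibration; the rest of the correction, +2.8 kcal/mol, is zero-point energy and thermal enthalpy. Across all classes, over 22,021 computed steps in which two molecules become one (none larger than 28 non-hydrogen atoms), around a median of +18.1 kcal/mol, four in five of the corrections lie from +16.1 kcal/mol to +19.7 kcal/mol; for a step whose class is not counted, that gives: electronic reaction energy plus 18.1 kcal/mol, margin 2.0 kcal/mol. That count is mostly of cycloadditions, though, and a whole class of any kind can lie outside its margin, often at about 15 kcal/mol. For the 1,539 steps counted in this class alone the correction has a median of +17.3 kcal/mol and spans +15.4 kcal/mol to +18.5 kcal/mol in four cases of five; this step's own correction lies inside that range. For a further step of the class: add 17.3 kcal/mol to its electronic reaction energy to obtain the one in free energy; margin 1.9 kcal/mol, that range's farthest reach from its median; the two margins come from how far the corrections scatter; the error of the level itself is in neither. For this step the coarser estimate, -22.9 kcal/mol, meets the computed value to the tenth. The class's rule on this step: -41.0 kcal/mol plus 17.3 kcal/mol gives -23.7 kcal/mol, 0.8 kcal/mol from the computed -22.9 kcal/mol, inside the class's margin of 1.9 kcal/mol; on this step the rule by the count of molecules is the closer of the two.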